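`C[N:4]1C[C:1](O)=[C:6](O)[C:7]1=[O:5]`

Begin with the bonds that have to be made and broken: find N4, C1 and C7 in `C[N:4]1C[C:1](O)=[C:6](O)[C:7]1=[O:5]>>C[N:4]1C[C:1]1(O)[C:6](O)=[C:7]=[O:5]`. This step is classed by the bonds that change in it: a carbon-nitrogen bond forms, a carbon-nitrogen bond breaks, a carbon-carbon single bond becomes a double bond and a carbon-carbon double bond becomes a single bond; the other members are steps that start from one molecule, taken from two public data sets and computed anew, that share this pattern. Membership goes by the changing bonds and by which of them share an atom, not by what else the molecule bears; the largest member has 9 non-hydrogen atoms.

What do you start from? A five-membered ring, closed by N4, a methylene carbon, C1, C6 and C7. N4 bears a methyl group and is bonded to C7, and C7 carries O5 as its carbonyl oxygen, so you are looking at a cyclic amide. C1 and C6 share the ring's double bond, and each of them bears a hydroxyl group. Where does the new bond go? Between N4 and C1, two atoms that the methylene carbon already links. N4-C1 forms and N4-C7 breaks. C6-C1 drops to a single bond, and C7-C6 rises to a double bond. What do you have at the end? A three-membered ring of N4, the methylene carbon and C1, where C1 bears a hydroxyl group and a side chain through C6. C7 is now a ketene carbon, double-bonded to C6 and O5. And at the saddle point? N4, C1, C6 and C7 form a ring there, and O5 lies outside it.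

The two barriers told here count from the minimum at the reactant end of the path; in this class one molecule passes through the saddle point; all at B3LYP-D3(BJ)/def2-SVP in the gas phase, the geometries and harmonic frequencies too. To the electronic barrier is added the change in zero-point energy, the energy that a molecule's vibrations keep even at absolute zero. This step's barrier: 81.5 kcal/mol in electronic energy, 79.4 kcal/mol with zero-point energy; the correction is -2.1 kcal/mol. 165 steps of the class are counted: their median correction is -1.8 kcal/mol, and four of five run from -2.9 kcal/mol to -1.1 kcal/mol; this step's correction lies inside that range. With only the electronic barrier of a further step in hand: take off 1.8 kcal/mol, keep 1.1 kcal/mol as margin; at least four of five counted steps lay inside. On this step the rule predicts 79.7 kcal/mol, the calculation finds 79.4 kcal/mol, 0.3 kcal/mol away, inside the margin.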